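What sits on the reacting atoms in `C[N-:3][N+:9]#[C:1]C(F)(F)F.C[C:7](C)=[N:5]CC#N>>C[N:3]1[N:9]=[C:1](C(F)(F)F)[N:5](CC#N)[C:7]1(C)C`? On the left you have two molecules, and you can read their groups straight off. In the nitrile imine `C[N-:3][N+:9]#[C:1]C(F)(F)F`, a methyl group stands on N3 and a trifluoromethyl group on C1. In the imine `C[C:7](C)=[N:5]CC#N`, two methyl groups stand on C7 and a cyanomethyl group on N5. The step drawn here, read from left to right, is a 1,3-dipolar cycloaddition of a nitrile imine to an imine.

Where are the charges as drawn? N3 carries a formal minus charge and its bonded neighbour N9 a formal plus charge, and the chain N3, N9, C1 offers the imine its two ends. Which new bonds do you find on the product side? Two bonds form: C1-N5 joins the imine nitrogen to the carbon end of the nitrile imine, and N3-C7 joins the imine carbon to its nitrogen end. Is any bond gone? None breaks outright. C1-N9 is drawn as a triple bond on the left and as a double bond on the right, and N5-C7 drops to a single bond. On the right you have one molecule, `CN1N=C(C(F)(F)F)N(CC#N)C1(C)C`, and you will find no formal charge anywhere in it. That molecule is built on a ring of five atoms.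

For both reaction energies the reactant side's energy is taken off the product side's: a difference between the separate, relaxed molecules of the two sides; in this class two molecules become one; everything here is at B3LYP-D3(BJ)/def2-SVP in the gas phase, the geometries and harmonic frequencies too. This step's reaction energy: -63.1 kcal/mol in electronic energy, -58.3 kcal/mol with zero-point energy; the correction is +4.8 kcal/mol. The correction is a change in zero-point energy, the energy that every vibration keeps even at absolute zero: two molecules end as one, so free motion has turned into further vibrations, and the product side holds more zero-point energy. For the 22,029 computed steps of whatever class in which two molecules become one, the largest with 28 non-hydrogen atoms, the corrections centre on a median of +4.5 kcal/mol, with four in five between +3.4 kcal/mol and +5.6 kcal/mol; where no class is known, add 4.5 kcal/mol to the electronic reaction energy and keep a margin of 1.1 kcal/mol. That margin comes from the classes counted, most of them cycloadditions, and holds less often outside them. +5.3 kcal/mol is the median correction of 49 counted steps of this one class; four in five of them lie from +4.6 kcal/mol to +6.3 kcal/mol; this step lies inside that range. The finer rule puts the reaction energy with zero-point energy of a further step of the class at its electronic reaction energy plus 5.3 kcal/mol, margin 1.0 kcal/mol (how far that range reaches from its median); neither margin says how accurate a reaction energy is at this level: each measures the spread of the correction. For this step the count of molecules alone leads to -58.6 kcal/mol, the calculation to -58.3 kcal/mol: a gap of 0.3 kcal/mol, inside the count's margin of 1.1 kcal/mol. The class's rule, worked likewise: -63.1 kcal/mol plus 5.3 kcal/mol gives -57.8 kcal/mol, 0.5 kcal/mol from the computed -58.3 kcal/mol, inside the class's margin of 1.0 kcal/mol; here the coarser rule comes nearer.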